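`O=[C:2]([N:5]=[N+:7]=[N-:9])[C:8]1(c2c(F)c(F)c(F)c(F)c2F)CCC1>>[N:9]#[N:7].O=[C:2]=[N:5][C:8]1(c2c(F)c(F)c(F)c(F)c2F)CCC1`

`O=[C:2]([N:5]=[N+:7]=[N-:9])[C:8]1(C2OCCO2)CCC1>>[N:9]#[N:7].O=[C:2]=[N:5][C:8]1(C2OCCO2)CCC1`

The two reactions shown share their class: either one, taken from left to right as drawn, is a Curtius rearrangement.

One group is all that separates the two structures: the pentafluorophenyl member carries a pentafluorophenyl group where the 1,3-dioxolan-2-yl member carries a 1,3-dioxolan-2-yl group. The pentafluorophenyl group is a benzene ring with five fluorines on it. The 1,3-dioxolan-2-yl group is a saturated five-membered ring with two oxygens, attached through the carbon between those oxygens.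

On the left-hand side of each reaction stands one molecule, a cyclobutane bearing an acyl azide: the ring carbon C8 holds the changed group and the carbonyl carbon C2, and C2 holds the oxygen and the azide chain N5, N7, N9. On the right-hand side stand two molecules: dinitrogen, made of N7 and N9, and an isocyanate, in which the chain of N5, C2 and oxygen is attached to C8.

Reading across, C8-N5 is a new bond. C8-C2 is lost, and N5-N7 is lost. C2-N5 rises to a double bond, and N7-N9 rises to a triple bond.

The changed group is bonded to C8 on both sides, directly on an atom whose bonds change. On the left-hand side that places it next to C2, and on the right-hand side next to N5. None of its own atoms is among the labelled atoms.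

Right-hand side less left-hand side, taken between the separate, relaxed molecules of the two sides: that is either member's reaction energy; the level B3LYP-D3(BJ)/def2-SVP and the gas phase are common to the four reaction energies; reactants and products keep the structures optimised at B3LYP-D3(BJ)/def2-SVP, where their harmonic frequencies are computed as well; lower means more negative or less positive, and a lower member is named only where the two differ by more than 1.0 kcal/mol; free energy is meant at 298.15 K, with each molecule as an ideal gas at 1 atm; two product molecules have more free motion than the one reactant had, and only the free energy counts that gain of entropy. The pentafluorophenyl member has a reaction energy of -43.3 kcal/mol in electronic energy, the 1,3-dioxolan-2-yl member one of -48.7 kcal/mol, so that the 1,3-dioxolan-2-yl member lies 5.4 kcal/mol lower. In free energy the pentafluorophenyl member shows a reaction energy of -56.8 kcal/mol, the 1,3-dioxolan-2-yl member one of -61.1 kcal/mol; the 1,3-dioxolan-2-yl member's reaction energy is the lower of the two, by 4.3 kcal/mol. On paper, the 1,3-dioxolan-2-yl member's reaction forwards and the pentafluorophenyl member's backwards add up to an exchange, whose energy is the 1,3-dioxolan-2-yl member's reaction energy less the pentafluorophenyl member's. From electronic energy to free energy, -13.5 kcal/mol is the shift of the pentafluorophenyl member's reaction energy and -12.4 kcal/mol that of the 1,3-dioxolan-2-yl member's; the difference between the two changes by 1.1 kcal/mol, from -5.4 kcal/mol to -4.3 kcal/mol. For this class the count runs over 297 pairs, which draw on 203 reactions: the median sizes are 12.7 kcal/mol for the shift of a reaction energy and 0.4 kcal/mol for the change of a difference; in eight pairs out of ten the change stays at 0.8 kcal/mol or less; of 148 pairs with a lower member in electronic energy, that member is still the lower in free energy in 126, the other one in none, and the call is too close in 22; this pair was itself counted. If the pair is a new one of this class, carry the difference in electronic energy over unchanged; eight times out of ten the difference in free energy lies within 0.8 kcal/mol of that; the lower member stays the lower in 126 of 148 pairs that can be ranked; for a single reaction energy the median shift is 12.7 kcal/mol, two times the difference's 0.4 kcal/mol or more; whether the harmonic treatment is right in itself, these counts do not say. In this pair the difference changes by 1.1 kcal/mol, outside the rule's 0.8 kcal/mol; the 1,3-dioxolan-2-yl member stays the lower member, in electronic energy and in free energy.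

How often such an estimate holds was counted on some computed cases of the class; for further cases it may hold less often.

The electronic reaction energies are better taken from ωB97M-V/def2-TZVP, which on the same geometries gives -52.8 kcal/mol for the pentafluorophenyl member and -58.1 kcal/mol for the 1,3-dioxolan-2-yl member.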